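In `CCC/[N:4]=[CH:6]/[C:2](C(=O)OC)=[N+:8]=[N-:9]>>CCC[n:4]1[cH:6][c:2](C(=O)OC)[n:8][n:9]1` a propyl group sits on N4 and a hydrogen on C6, and these two atoms are joined by the imine double bond N4-C6. C6 is singly bonded to C2, which carries the methyl ester group and the diazo unit. The step drawn here, read from left to right, is a ring closure of an alpha-diazoimine to a 1,2,3-triazole. The atoms N4, C6, C2, N8 and N9 form an open chain in the reactant, with N4 and N9 at its two ends. The diazo unit has a formal positive charge on N8 and a formal negative charge on N9, the terminal nitrogen, which is bonded to N8 alone. The one bond that forms is N4-N9, between the imine nitrogen and the terminal diazo nitrogen. N4-C6 and C2-N8 drop to single bonds, and C6-C2 gains double-bond character. The product holds a new five-membered ring with three adjacent nitrogen atoms, in which N4 bears the propyl group, C6 its hydrogen and C2 the ester group, and no formal charge remains. Counted from the reactant at its lowest located minimum: electronic energies, gas phase, geometries from B3LYP-D3(BJ)/def2-SVP throughout. Between M06-2X/def2-TZVP and ωB97M-V/def2-TZVP this step's barrier moves by -2.3 kcal/mol: from 11.7 kcal/mol to 9.4 kcal/mol. The median move among 92 steps of its class computed alike is -2.4 kcal/mol; the middle eight tenths reach from -3.0 kcal/mol to -2.0 kcal/mol: this step lies inside that span. On a next step computed alike the M06-2X/def2-TZVP barrier and the class's median together estimate the barrier that ωB97M-V/def2-TZVP would give, allowance 0.6 kcal/mol: in eight of ten cases or more a counted step stayed within the allowance. With no median added, this step's two barriers, 11.7 kcal/mol and 9.4 kcal/mol, are 2.3 kcal/mol apart; counting the median in, the sum is 9.3 kcal/mol, the distance 0.1 kcal/mol: within the allowance. This step belongs to the 92 steps counted.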